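`C[c:4]1[n:1][cH:5][cH:8][n:7][n:6]1.COC(=O)[C:10](OC(C)=O)=[CH2:9]`

Study notes, starting from the drawing. The azine is a six-membered ring holding three nitrogens and three carbons, with one methyl group on it. That methyl group sits on C4, and C4 stands between N1 and N6, so this reacting carbon has a nitrogen on each flank and a carbon substituent of its own. Across the ring lies C8, which carries a hydrogen and has N7 on one side and C5 on the other. C5 carries a hydrogen too and is joined to N1. N6 and N7 are bonded to each other, so the ring runs C4, N1, C5, C8, N7, N6 and back to C4. On the alkene, C9 is a methylene end with two hydrogens, and C10 carries both the acetoxy group and the methyl ester.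

The whole step as drawn: `C[c:4]1[n:1][cH:5][cH:8][n:7][n:6]1.COC(=O)[C:10](OC(C)=O)=[CH2:9]>>COC(=O)[C@:10]1(OC(C)=O)[C@:4]2(C)[N:1]=[CH:5][C@@H:8]([N:7]=[N:6]2)[CH2:9]1`

As drawn, from left to right, this step is a Diels-Alder reaction of an azine with an alkene.

Two bonds form, C4-C10 and C8-C9. So C10, with its two groups, goes onto the methyl-bearing C4, and the methylene end C9 goes onto C8. In the drawn product C4 is bonded to the methyl carbon, N1, N6 and C10, and C8 is bonded to a hydrogen, C5, N7 and C9. C4 and C8 are the bridgeheads of a bicyclic skeleton, linked by three bridges of two atoms each: N1 and C5, N6 and N7, C10 and C9. N1-C5 and N6-N7 are double bonds in that drawing, and C10-C9 drops to a single bond.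

Conventions for the numbers: barriers are counted from the complex of the two partners; unless something else is named they are given in electronic energy, in the gas phase, at B3LYP-D3(BJ)/def2-SVP. For the bonds, charges are IAO charges and bond orders are Wiberg bond orders in the IAO basis.

Where does the transition state lie? The transition state lies at 50% of the stretch of the path in which the bonds change. Judged by how far the bond changes have come, the transition state is central. The atoms to look at in that saddle point are C4 with C10, and C8 with C9: at 50% of the stretch of the path in which the bonds change the electronic energy at B3LYP-D3(BJ)/def2-SVP in the gas phase is 26.0 kcal/mol above the complex of the two partners, with C4-C10 at 2.33 Å (bond order 0.29), C8-C9 at 1.98 Å (0.48).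

How high is the barrier? The calculation gives a barrier in electronic energy above the complex of the two partners at B3LYP-D3(BJ)/def2-SVP in the gas phase that comes to 26.0 kcal/mol. Beside it stands a barrier in electronic energy above the complex of the two partners at ωB97M-V/def2-TZVP//B3LYP-D3(BJ)/def2-SVP in the gas phase that comes to 27.4 kcal/mol.

For the profile as a whole, the path has a single stage.

On the product side of the saddle point, read C4-C10 and C8-C9 again: at 97% of the stretch of the path in which the bonds change the electronic energy at B3LYP-D3(BJ)/def2-SVP in the gas phase is 4.5 kcal/mol above the complex of the two partners, with C4-C10 at 1.77 Å (bond order 0.80), C8-C9 at 1.57 Å (0.93). At 97% of that stretch the path is not yet at its end: the energy there lies 8.4 kcal/mol above the minimum at the product end of the path. The step ends with a reaction energy in electronic energy between the minima at the two ends of the path at B3LYP-D3(BJ)/def2-SVP in the gas phase that comes to -3.9 kcal/mol. For steps of this kind the more reliable ωB97M-V/def2-TZVP puts the reaction energy about 6 kcal/mol lower than B3LYP-D3(BJ)/def2-SVP does, which would make it about -10 kcal/mol for this step.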